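`C[C:7]#[N+:5][O-:8].C[C:1](c1ncco1)=[O:4]`

C7-O4 and O8-C1 are the two bonds we have to make in `C[C:7]#[N+:5][O-:8].C[C:1](c1ncco1)=[O:4]>>C[C:7]1=[N:5][O:8][C@@:1](C)(c2ncco2)[O:4]1`. In the same step O4-C1 drops to a single bond, C7-N5 drops from a triple to a double bond, and C7, N5, O8, C1 and O4 end up in a five-membered ring. Now we wipe one group and redraw. We keep `C[C:7]#[N+:5][O-:8]` and take `C[C:1](=[O:4])C(F)F` as its partner, with a difluoromethyl group where the oxazol-2-yl group stood. Everything else on the board stays as it is. The group that varies sits directly on C1, the carbon that gains the bond to O8.

That leaves us with open questions. What does the swap do to the barrier? Does the new bond at C1 answer to it, or the new bond at O4, or both?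

Let us fix our terms ahead of any number: unless the sentence names something else, read every energy as electronic energy at ωB97M-V/def2-TZVP on geometries from B3LYP-D3(BJ)/def2-SVP in the gas phase and every barrier as measured from the separated molecules. Computed on that footing, from the oxazol-2-yl member to the difluoromethyl member the barrier in electronic energy above the separated molecules at ωB97M-V/def2-TZVP//B3LYP-D3(BJ)/def2-SVP in the gas phase goes down by 2.4 kcal/mol, from 11.1 kcal/mol to 8.7 kcal/mol.

Next we look at each transition state, and a second convention joins the first on the board: by bond order is meant the Wiberg bond order in the IAO basis, at B3LYP-D3(BJ)/def2-SVP. We take the bonds one at a time. The group stands on C1. The next bond to ask about is O8-C1. How long is it in each member? O8-C1 at the transition state of the oxazol-2-yl member, 2.18 Å, is longer than that bond at the transition state of the difluoromethyl member, 2.08 Å. Then we turn to C7-O4, which closes at O4, the oxygen attached to C1. C7-O4 at the transition state of the difluoromethyl member, 1.99 Å, is longer than that bond at the transition state of the oxazol-2-yl member, 1.92 Å.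

Each member on its own comes next. C7-O4 at the transition state of the oxazol-2-yl member, 1.92 Å, is shorter than O8-C1, 2.18 Å, and at the transition state of the oxazol-2-yl member, C7-O4 and O8-C1 are about equally far along. O8-C1 at the transition state of the difluoromethyl member, 2.08 Å, is longer than C7-O4, 1.99 Å.

Stepping back to the pair, the transition state is early in both members, and the two members are about the same in the mean share of their change in bond order that the two forming bonds have made and the synchronicity, all at the transition state.

Where does each path end? The reaction energy in electronic energy between the separate, relaxed molecules of the two sides at ωB97M-V/def2-TZVP//B3LYP-D3(BJ)/def2-SVP in the gas phase for the oxazol-2-yl member, -38.2 kcal/mol, is higher than that for the difluoromethyl member, -42.9 kcal/mol.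

We also write a second pair of barriers beside the first. The barrier in electronic energy above the separated molecules at B3LYP-D3(BJ)/def2-SVP in the gas phase for the difluoromethyl member, 7.1 kcal/mol, is lower than that for the oxazol-2-yl member, 8.8 kcal/mol.

And the O8-C1 distance at the transition state: does it go along with the barrier?

In this pair the lower barrier in electronic energy above the separated molecules at ωB97M-V/def2-TZVP//B3LYP-D3(BJ)/def2-SVP in the gas phase goes with the shorter O8-C1 distance at the transition state.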